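Study notes, reactant first: `C[CH2:6][CH:5](C)[NH:1][NH:8]N` is one open-chain molecule with no ring as drawn. C5 bears one hydrogen, a methyl group, N1 and the methylene carbon C6, and C6 carries a methyl group of its own: the carbon part is a sec-butyl group on N1. N1 bears one hydrogen and is bonded to N8. N8 bears H8 and a terminal amino group, and this makes a chain of three nitrogens. The reaction as drawn is `C[CH2:6][CH:5](C)[NH:1][NH:8]N>>C[CH-:5]/[NH+:1]=[N:8]\N.C[CH3:6]`.

A carbon-hydrogen bond forms, a carbon-carbon bond breaks, a hydrogen-nitrogen bond breaks and a nitrogen-nitrogen single bond becomes a double bond: this pattern the step shares with the other members of its class, steps that start from one molecule, all from a public data set, all recomputed at one level. Of a structure only the changing bonds, and which of them have an atom in common, decide on membership; 10 non-hydrogen atoms is the largest member's size.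

Here two bonds break, C5-C6 and N8-H8, and one forms, C6-H8. C6 is bonded to C5, and N1 stands between C5 and N8. The atoms C5, C6, H8, N8 and N1 make up a ring of five atoms at the saddle point. H8 ends up on C6, which has parted from C5 with its methyl group; that fragment is ethane, `CC`. The other product is `C[CH-:5]/[NH+:1]=[N:8]\N`. In it N1-N8 rises to a double bond. C5 bears a formal negative charge, a methyl group and one hydrogen; N1 bears a formal positive charge and one hydrogen; N8 bears the amino group and no hydrogen.

In this class one molecule passes through the saddle point; its barriers here are measured from the minimum at the reactant end of the path, at B3LYP-D3(BJ)/def2-SVP, gas phase, on that level's own geometries and harmonic frequencies. Vibrations keep half a quantum each even at absolute zero: the zero-point energy; its change on the way to the saddle point goes into the barrier. For this step the calculation gives 62.8 kcal/mol in electronic energy and 57.9 kcal/mol with zero-point energy: its correction is -4.9 kcal/mol. 51 steps counted for the class: a median correction of -5.3 kcal/mol, four in five between -6.0 kcal/mol and -4.7 kcal/mol; this step's correction lies inside that range. On a further step of the class take 5.3 kcal/mol off the electronic barrier and keep a margin of 0.7 kcal/mol: that held in at least four of five counted steps. Here: 57.5 kcal/mol with the median correction, 57.9 kcal/mol by the calculation: 0.4 kcal/mol apart, inside the margin.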